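Let us put both partners on the board and read them before we ask for any energy. The diene is `F[C:6]([CH:5]=[CH2:7])=[CH2:2]`. Its two methylene ends are C2 and C7, and the inner carbons are C5 and C6. The fluorine sits on C6, an inner position, next to the C2 end. The other partner is `CN1C(=O)[CH:4]=[CH:8]C1=O`, a ring of five atoms in which the alkene carbons C4 and C8 each carry a carbonyl group, and the two carbonyl groups are tied together through a nitrogen that bears a methyl group.

Which bonds must change? C7-C4 forms and C2-C8 forms, so a new ring closes. C7-C5 drops to a single bond, C6-C2 drops to a single bond, and C4-C8 drops to a single bond, while C5-C6 rises to a double bond. The fluorine therefore ends up on the double bond of the new ring. Written out whole, the reaction is `F[C:6]([CH:5]=[CH2:7])=[CH2:2].CN1C(=O)[CH:4]=[CH:8]C1=O>>CN1C(=O)[C@H:4]2[CH2:7][CH:5]=[C:6](F)[CH2:2][C@H:8]2C1=O`.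

The fork is not in the bonds. Both paths make and change the same six, and in each the reacting atoms form a ring of six atoms at the transition state. The paths go by their names, endo and exo. The endo path gives `CN1C(=O)[C@H]2CC=C(F)C[C@H]2C1=O` and the exo path gives `CN1C(=O)[C@H]2CC(F)=CC[C@H]2C1=O`. These are mirror images, and the hand drawn is arbitrary, since each path gives both enantiomers.

What would one say from the structures alone? The forecaster reasoned that the endo arrangement would bring the imide carbonyl groups into attractive contact with the diene. It reasoned that the exo arrangement would give up that contact. The forecaster expected that an open-chain diene with so few substituents would ask for nothing much in return. The forecaster expected that the endo path would have the lower barrier. It thought that the fluorine on C6 would come near a carbonyl oxygen in the endo approach, and that some lone-pair repulsion would trim the gap between the two barriers.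

Before any energy goes on the board, the convention: energies are given in electronic energy at ωB97M-V/def2-TZVP//B3LYP-D3(BJ)/def2-SVP in the gas phase, unless something else is named, and a barrier is counted from the separated molecules. On the order of the two barriers, the blind forecast that the endo path would have the lower barrier holds: the barrier in electronic energy above the separated molecules at ωB97M-V/def2-TZVP//B3LYP-D3(BJ)/def2-SVP in the gas phase on the exo path, 16.2 kcal/mol, is higher than that on the endo path, 13.4 kcal/mol. As for the size of the gap, the blind forecast of 1.5 kcal/mol for the gap by which the endo path would lie below the other, both barriers taken in electronic energy above the separated molecules at ωB97M-V/def2-TZVP//B3LYP-D3(BJ)/def2-SVP in the gas phase, came out 1.3 kcal/mol too small, which counts as a hit.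

Now we follow each path to its saddle point. For what comes next, charges are IAO charges and bond orders are Wiberg bond orders in the IAO basis, at B3LYP-D3(BJ)/def2-SVP. We start with the forming bonds of the endo path, where C7-C4 at the endo transition state, 2.28 Å, and C2-C8, 2.26 Å, are about the same. On their progress, at the endo transition state, C2-C8 and C7-C4 are about equally far along. Turning to the exo path, the optimised structure shows that C2-C8 at the exo transition state, 2.26 Å, is shorter than C7-C4, 2.31 Å. Here too we ask how far each bond has come, and at the exo transition state, C2-C8 and C7-C4 are about equally far along. As to where the saddle points lie along the way, the transition state is early in both paths.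

Setting the two saddle points side by side, we find that the two paths are about the same in the C7-C4 distance, the C2-C8 distance, the charge on C7, the charge on C2, the charge on C4 and the charge on C8, all at the transition state.

What about the product side? In the calculation, the reaction energy in electronic energy between the separate, relaxed molecules of the two sides at ωB97M-V/def2-TZVP//B3LYP-D3(BJ)/def2-SVP in the gas phase on the exo path, -48.1 kcal/mol, is higher than that on the endo path, -50.2 kcal/mol. Enantiomers have the same energy, so this gap can only come from the conformers computed.

We can also look at the barriers at the level of the geometries themselves, where the barrier in electronic energy above the separated molecules at B3LYP-D3(BJ)/def2-SVP in the gas phase on the endo path, 6.6 kcal/mol, is lower than that on the exo path, 9.9 kcal/mol.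

That leaves the verdict for the board. From the common zero, the barrier in electronic energy above the separated molecules at ωB97M-V/def2-TZVP//B3LYP-D3(BJ)/def2-SVP in the gas phase of the endo path lies 2.8 kcal/mol below that of the exo path. In the calculation, the endo path is favoured over the exo path, of the paths computed.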